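Here is today's case, and I want you to read it from left to right with me: `O=[CH:3][C@@:9]1(CO)[NH:6][CH2:2]1>>[O-][CH+:3][NH:6][C:9](CO)=[CH2:2]`. The forecaster pictured the formyl carbon C3 sliding from C9 across to the neighbouring nitrogen while the ring springs open.

Before we follow that thought, what can you read off the drawing yourself? The ring on the left has three atoms: C9, N6 and C2. C9 also carries the formyl group, whose carbon is C3, and a hydroxymethyl group. On the right there is no ring at all. N6 now stands between C3 and C9, and C2 is a methylene end joined to C9 by a double bond. So C2-N6 breaks, C9-C3 breaks, N6-C3 forms, C9-C2 rises to a double bond, and the formyl carbon-oxygen double bond, as drawn, drops to a charge-separated single bond.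

How high should such a climb be? The forecaster reasoned that the nitrogen lone pair would attack C3, much like an internal nucleophilic addition to a carbonyl carbon. It thought that the carbon-carbon bond would have to be substantially broken before nitrogen could bond well. Breaking a carbon-carbon bond to an acyl group should be costly, and the migrating carbon would have to bridge two atoms that sit close together in the ring. The forecaster expected a barrier on the order of the strongest concerted rearrangements. And the geometry? The forecaster expected a stretched ring bond C2-N6 at the transition state, and a stretched C9-C3 as well. Where on the path should that point lie? The forecaster judged that a large exothermicity and a demanding bond reorganisation should place the transition state roughly midway between the two ends.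

Now let us turn to the calculation, and start with the energies. One convention covers them: barriers are counted from the minimum at the reactant end of the path; unless something else is named they are given in electronic energy, in the gas phase, at ωB97M-V/def2-TZVP//B3LYP-D3(BJ)/def2-SVP. Between the two ends of the path you find a -18.3 kcal/mol reaction energy in electronic energy between the minima at the two ends of the path at ωB97M-V/def2-TZVP//B3LYP-D3(BJ)/def2-SVP in the gas phase. The climb itself comes out as a 77.4 kcal/mol barrier in electronic energy above the minimum at the reactant end of the path at ωB97M-V/def2-TZVP//B3LYP-D3(BJ)/def2-SVP in the gas phase. The blind forecast of 48.0 kcal/mol for the barrier in electronic energy above the minimum at the reactant end of the path at ωB97M-V/def2-TZVP//B3LYP-D3(BJ)/def2-SVP in the gas phase lies 29.4 kcal/mol under the calculated value.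

What sits at the top of that climb? The saddle point on this path has a single imaginary frequency of 825i cm-1. Of the stretching of the three forming and breaking bonds in the imaginary mode, N6-C3 makes up 69%.

Take the ring bond now. At the start you meet a C2-N6 distance of 1.45 Å at the reactant end of the path, and the top of the path has a C2-N6 distance of 2.19 Å at the transition state. The forecast of 2.05 Å for C2-N6 is 0.14 Å shorter than the calculated value and counts as a hit.

And the carbon-carbon bond that ties the formyl group to the ring? For this bond the path opens with a C9-C3 distance of 1.49 Å at the reactant end of the path and reaches a C9-C3 distance of 1.54 Å at the transition state. The forecast of 2.00 Å for C9-C3 is 0.46 Å longer than the calculated value.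

What about the bond being made? The top of the path has an N6-C3 distance of 1.73 Å, and the path ends with an N6-C3 distance of 1.37 Å at the product end of the path.

Lengths alone will not place the saddle point for you, so let us bring in bond orders, where the charges are IAO charges and the bond orders are of Wiberg's kind, in the IAO basis, at B3LYP-D3(BJ)/def2-SVP. You then read N6-C3 with a bond order of 0.58 at the transition state, C2-N6 with a bond order of 0.44 and C9-C3 with a bond order of 0.81. Beside them stands C9-C2 with a bond order of 1.31.

How far along is each bond? N6-C3 has covered 47% of the way to its product bond order. C2-N6 has covered 59% of the way to its product bond order. C9-C3 has covered 18% of the way to its product bond order. The guess that this bond would have to be substantially broken before nitrogen could bond well does not hold: N6-C3 is further along. The three forming and breaking bonds have made 42% of their change in bond order on average. The blind forecast that the transition state would be central holds: the saddle point is central.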